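Three bonds change in `Cl[Si:9]Cl.Clc1cccc([SiH3:5])c1>>Clc1cccc([SiH2:5][SiH:9](Cl)Cl)c1`: Si9-Si5 forms, Si9-H5 forms and Si5-H5 breaks. On the left, Si9 carries two chlorines and nothing else, while Si5 carries the chlorinated benzene ring and three hydrogens, H5 among them. On the right, Si5 keeps the ring and two hydrogens, and Si9 holds both chlorines, the former H5 and Si5. So one hydrogen changes silicon atoms, and a new silicon-silicon link joins the two molecules.

The step drawn here, read from left to right, is an insertion of a silylene into the Si-H bond of a hydrosilane.

A chemist who wants that product has three plain questions. How high is the barrier on the way there? Does that figure stay put when the same structures are priced by other methods? And where does the step end?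

Here are the terms for the figures in this text: the setting, unless another is named: electronic energy, ωB97M-V/def2-TZVP//B3LYP-D3(BJ)/def2-SVP, the gas phase, with a barrier measured from the complex of the two partners. For the climb to the saddle point, the calculation finds a 20.4 kcal/mol barrier in electronic energy above the complex of the two partners at ωB97M-V/def2-TZVP//B3LYP-D3(BJ)/def2-SVP in the gas phase.

That is one number for one saddle point, and the same saddle point can carry others. Keep the structures fixed and change only the method that prices them. One set of structures, the saddle point and the minima on both sides as optimised at B3LYP-D3(BJ)/def2-SVP, gives a barrier in electronic energy above the complex of the two partners in the gas phase of 25.0 kcal/mol at B3LYP-D3(BJ)/def2-SVP, 21.5 kcal/mol at M06-2X/6-31G(d), 20.1 kcal/mol at M06-2X/def2-TZVP, 17.8 kcal/mol at ωB97X-D/def2-TZVP and 20.4 kcal/mol at ωB97M-V/def2-TZVP. Each figure can now be set against the method that made the geometries, one swap at a time. On the first swap, going from B3LYP-D3(BJ)/def2-SVP to M06-2X/6-31G(d)//B3LYP-D3(BJ)/def2-SVP, in electronic energy in the gas phase, lowers the barrier, counted from the complex of the two partners, by 3.5 kcal/mol. On the second, going from B3LYP-D3(BJ)/def2-SVP to M06-2X/def2-TZVP//B3LYP-D3(BJ)/def2-SVP, in electronic energy in the gas phase, lowers the barrier, counted from the complex of the two partners, by 4.9 kcal/mol. On the third, going from B3LYP-D3(BJ)/def2-SVP to ωB97X-D/def2-TZVP//B3LYP-D3(BJ)/def2-SVP, in electronic energy in the gas phase, lowers the barrier, counted from the complex of the two partners, by 7.2 kcal/mol. Nothing here ranks these methods; a reader takes the figures as they stand.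

One more thing can be swapped, and a working chemist asks about it at once: the surroundings. What happens to the barrier when a solvent surrounds the reacting pair? Two solvents come in, each under two continuum treatments, all at the geometry's own method. For the first solvent, at B3LYP-D3(BJ)/def2-SVP, in electronic energy, a conductor-like polarizable continuum model of acetonitrile in place of the gas phase moves the barrier, counted from the complex of the two partners, by 0.1 kcal/mol: the two values count as about the same. With its second treatment, at B3LYP-D3(BJ)/def2-SVP, in electronic energy, the SMD (solvation model based on density) continuum model of acetonitrile in place of the gas phase moves the barrier, counted from the complex of the two partners, by 0.3 kcal/mol: the two values count as about the same. Turning to the other solvent, at B3LYP-D3(BJ)/def2-SVP, in electronic energy, a conductor-like polarizable continuum model of toluene in place of the gas phase moves the barrier, counted from the complex of the two partners, by 0.0 kcal/mol: the two values count as about the same. With that solvent's second treatment, at B3LYP-D3(BJ)/def2-SVP, in electronic energy, the SMD (solvation model based on density) continuum model of toluene in place of the gas phase moves the barrier, counted from the complex of the two partners, by 0.4 kcal/mol: the two values count as about the same.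

That leaves the other end of the path, where Si5 and Si9 are bonded and the former H5 is bonded to Si9. The step shows a -25.9 kcal/mol reaction energy in electronic energy between the minima at the two ends of the path at B3LYP-D3(BJ)/def2-SVP in the gas phase. The calculation reports a -27.7 kcal/mol reaction energy in electronic energy between the minima at the two ends of the path at ωB97M-V/def2-TZVP//B3LYP-D3(BJ)/def2-SVP in the gas phase.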